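Look at the step as drawn, `COC(=O)C[C:4](=[CH2:6])[CH2:1][O:7][C:9]#[N:3]>>COC(=O)C[C:4]([CH2:6][N:3]=[C:9]=[O:7])=[CH2:1]`, and start with what sits on the reacting atoms. C1 is a methylene carbon, and it carries O7. O7 is joined to C9, the carbon of the cyano group, and N3 is the far atom of that group. C4 is the central carbon: it bears C1, it holds the double bond to the methylene end C6, and it carries a methylene link to the ester group. What has to happen? N3-C6 forms and O7-C1 breaks. C4-C6 drops to a single bond and N3-C9 drops from a triple to a double bond, while C1-C4 and C9-O7 each rise to a double bond. At the transition state the reacting atoms form a ring of six atoms. The step drawn here, read from left to right, is a [3,3]-sigmatropic rearrangement of an allylic cyanate or thiocyanate to an isocyanate or isothiocyanate.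

What would you forecast from these structures alone? The forecaster thought the side chain at C4 would neither stabilise nor destabilise the partial charges, so the barrier should lie close to that of the parent allyl cyanate. The forecaster reasoned that the step should release energy and that the new bond should be much stronger than the one lost. On those grounds the transition state should come early on the path. The forecaster expected the breaking of O7-C1 to run ahead of the forming of N3-C6. The path should run in a single stage, with one transition state and no intermediate.

Now turn to the calculation. The level is B3LYP-D3(BJ)/def2-SVP in the gas phase, the energies are given in electronic energy and a barrier is counted from the minimum at the reactant end of the path, unless something else is named. Bond orders are Wiberg bond orders in the IAO basis.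

Keep your eye on N3-C6 and O7-C1. At 2% of the stretch of the path in which the bonds change, the electronic energy at B3LYP-D3(BJ)/def2-SVP in the gas phase is 7.7 kcal/mol above the minimum at the reactant end of the path, with N3-C6 at 2.76 Å (bond order 0.03), O7-C1 at 1.56 Å (0.77).

How high is the barrier? The calculation gives a barrier of 20.1 kcal/mol at ωB97M-V/def2-TZVP//B3LYP-D3(BJ)/def2-SVP in the gas phase, in electronic energy, above the minimum at the reactant end of the path. Beside it stands a barrier of 15.9 kcal/mol at B3LYP-D3(BJ)/def2-SVP in the gas phase, in electronic energy, above the minimum at the reactant end of the path. The blind forecast of 23.0 kcal/mol for the barrier in electronic energy above the minimum at the reactant end of the path at B3LYP-D3(BJ)/def2-SVP in the gas phase lies 7.1 kcal/mol over the calculated value.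

Where does the transition state lie? The transition state lies at 33% of the stretch of the path in which the bonds change. The blind forecast that the transition state would be early holds: the two forming and breaking bonds have made 38% of their change in bond order at the transition state, on average: by that measure (under 40% early, over 60% late) it is early; where it lies on the way, in per cent of the stretch, is another measure.

Do the two bonds change together or one after the other? The blind forecast that O7-C1 would change before N3-C6 along the path holds: along the path N3-C6 lags behind O7-C1. Bond by bond, O7-C1 has made half of its change by 28% of the stretch of the path in which the bonds change, and N3-C6 has made half of its change by 62% of that stretch. The blind forecast that the path would run in one stage holds: along the path the bonds change in one stage.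

Go back once more to N3-C6 and O7-C1. At 99% of the stretch of the path in which the bonds change, the electronic energy at B3LYP-D3(BJ)/def2-SVP in the gas phase is 15.7 kcal/mol below the minimum at the reactant end of the path, with N3-C6 at 1.52 Å (bond order 0.89), O7-C1 at 2.71 Å (0.01). The point at 99% of that stretch is not the path's end: its energy stands 13.7 kcal/mol above the minimum at the product end of the path. The step has a -29.4 kcal/mol reaction energy at B3LYP-D3(BJ)/def2-SVP in the gas phase, in electronic energy, between the minima at the two ends of the path.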